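In `C[C:4]([CH3:1])=[C:3](C)[N-:9][N+:2]#[C:10]c1cccc(F)c1>>C[C:4](=[CH2:1])/[C:3](C)=[N:9]\[N:2]=[CH:10]\c1cccc(F)c1`, the bond H1-C1 breaks and the bond H1-C10 forms. H1 leaves the methyl carbon C1 on C4 and arrives on C10, the carbon that carries the fluorophenyl ring. Around these two changes the drawing rearranges: C1-C4 rises to a double bond, C3-N9 rises to a double bond, C4-C3 drops to a single bond, and N2-C10, drawn triple in the reactant, is drawn double in the product.

The step drawn here, read from left to right, is a [1,6] shift of hydrogen from a methyl group, cis to the dipole on the far carbon of the vinyl group, to the nitrile carbon of an N-vinyl nitrile imine, giving an azine. This shift is one of two rival steps of this nitrile imine, and this calculation does not show it to beat the other, ring closure to a 4H-pyrazole.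

The saddle point and the minima on both sides were optimised at B3LYP-D3(BJ)/def2-SVP, and each further level in this text is a single point on those geometries. What, then, is the barrier at each level, what is the reaction energy, and how far does each barrier stand from the one at the level of the geometry?

The level of the geometry comes first. For the energies, the level is B3LYP-D3(BJ)/def2-SVP in the gas phase, the energies are given in electronic energy and a barrier is counted from the reactant at its lowest located minimum, unless something else is named. Moving H1 from C1 to C10 costs a barrier of 22.9 kcal/mol above the reactant at its lowest located minimum, in electronic energy at B3LYP-D3(BJ)/def2-SVP in the gas phase. Beside this barrier the calculation places a -21.6 kcal/mol reaction energy between the reactant and the product, each at its lowest located minimum, in electronic energy at B3LYP-D3(BJ)/def2-SVP in the gas phase.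

What does B3LYP/6-31G(d) give for this shift? On those geometries the calculation returns a barrier of 24.2 kcal/mol above the reactant at its lowest located minimum, in electronic energy at B3LYP/6-31G(d)//B3LYP-D3(BJ)/def2-SVP in the gas phase. For the two minima it returns a -22.7 kcal/mol reaction energy between the reactant and the product, each at its lowest located minimum, in electronic energy at B3LYP/6-31G(d)//B3LYP-D3(BJ)/def2-SVP in the gas phase. As for the shift between levels, in electronic energy in the gas phase, the change from B3LYP-D3(BJ)/def2-SVP to B3LYP/6-31G(d)//B3LYP-D3(BJ)/def2-SVP raises the barrier, counted from the reactant at its lowest located minimum, by 1.3 kcal/mol.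

And M06-2X/def2-TZVP, the next functional? Here the saddle point stands at a barrier of 26.7 kcal/mol above the reactant at its lowest located minimum, in electronic energy at M06-2X/def2-TZVP//B3LYP-D3(BJ)/def2-SVP in the gas phase. The product and the reactant are separated by a -24.9 kcal/mol reaction energy between the reactant and the product, each at its lowest located minimum, in electronic energy at M06-2X/def2-TZVP//B3LYP-D3(BJ)/def2-SVP in the gas phase. Set beside the level of the geometry, in electronic energy in the gas phase, the change from B3LYP-D3(BJ)/def2-SVP to M06-2X/def2-TZVP//B3LYP-D3(BJ)/def2-SVP raises the barrier, counted from the reactant at its lowest located minimum, by 3.8 kcal/mol.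

Three levels remain, with the same functional on three basis sets: ωB97X-D/def2-SVP, ωB97X-D/def2-TZVP and ωB97X-D/6-311+G(d,p). What does the first of them give? The calculation arrives at a barrier of 22.7 kcal/mol above the reactant at its lowest located minimum, in electronic energy at ωB97X-D/def2-SVP//B3LYP-D3(BJ)/def2-SVP in the gas phase. With it comes a -25.1 kcal/mol reaction energy between the reactant and the product, each at its lowest located minimum, in electronic energy at ωB97X-D/def2-SVP//B3LYP-D3(BJ)/def2-SVP in the gas phase. For the shift, in electronic energy in the gas phase, the change from B3LYP-D3(BJ)/def2-SVP to ωB97X-D/def2-SVP//B3LYP-D3(BJ)/def2-SVP moves the barrier, counted from the reactant at its lowest located minimum, by 0.2 kcal/mol: the two values count as about the same.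

What does the second basis set give? On the same geometries the calculation yields a barrier of 23.3 kcal/mol above the reactant at its lowest located minimum, in electronic energy at ωB97X-D/def2-TZVP//B3LYP-D3(BJ)/def2-SVP in the gas phase. Alongside stands a -26.5 kcal/mol reaction energy between the reactant and the product, each at its lowest located minimum, in electronic energy at ωB97X-D/def2-TZVP//B3LYP-D3(BJ)/def2-SVP in the gas phase. Here, in electronic energy in the gas phase, the change from B3LYP-D3(BJ)/def2-SVP to ωB97X-D/def2-TZVP//B3LYP-D3(BJ)/def2-SVP moves the barrier, counted from the reactant at its lowest located minimum, by 0.4 kcal/mol: the two values count as about the same.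

What remains is the third basis set. The saddle point now comes out with a barrier of 21.9 kcal/mol above the reactant at its lowest located minimum, in electronic energy at ωB97X-D/6-311+G(d,p)//B3LYP-D3(BJ)/def2-SVP in the gas phase. The two minima are set apart by a -28.6 kcal/mol reaction energy between the reactant and the product, each at its lowest located minimum, in electronic energy at ωB97X-D/6-311+G(d,p)//B3LYP-D3(BJ)/def2-SVP in the gas phase. In this last case, in electronic energy in the gas phase, the change from B3LYP-D3(BJ)/def2-SVP to ωB97X-D/6-311+G(d,p)//B3LYP-D3(BJ)/def2-SVP moves the barrier, counted from the reactant at its lowest located minimum, by 1.0 kcal/mol: the two values count as about the same.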